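What barrier does the step `Cc1cc(-c2ccco2)c[n:3]c1.C[C:4](=[O:5])[O:9][OH:2]>>Cc1cc(-c2ccco2)c[n+:3]([O-:2])c1.C[C:4]([OH:5])=[O:9]` face, and what does its transition state look like?

The forecaster saw the two structures, the bonds that change, the level and the medium, and it saw no number of the calculation. As drawn, from left to right, this step is an oxidation of a pyridine at nitrogen to its N-oxide by a peracid. Partner A is `Cc1c[n:3]cc(-c2ccco2)c1`, which bears N3, and partner B is `C[C:4](=[O:5])[O:9][OH:2]`, which bears O2, C4, O5, H2 and O9. Partner A carries a methyl group and a furan ring on a six-membered ring. Partner B has C4 double-bonded to O5 and single-bonded to O9, and O9 is joined to O2, which bears H2. As drawn, N3-O2 and H2-O5 form, while O2-H2 and O2-O9 break. In the drawing, C4-O5 drops to a single bond and O9-C4 rises to a double bond. So O2 ends up on N3, and H2 ends up on O5.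

The forecaster pictured a single cyclic oxygen transfer. The lone pair on N3 should attack O2 along the axis of the peroxide bond. H2 should migrate to O5 in the same event, and the leaving fragment should depart as the neutral acid. The forecaster reasoned that no charged intermediate would be needed. The forecaster judged that the two ring substituents would make N3 a slightly better nucleophile. It argued that a pyridine nitrogen would still be a weaker nucleophile than an aliphatic amine toward peroxides. It reasoned that bringing two molecules together would add an entropic cost on top of the electronic barrier. The forecaster thought the attack on O2 would be the leading event. The proton transfer should lag, with H2 still closer to O2 than to O5. The forecaster concluded that the transition state would be central.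

The calculation locates a saddle point with a single imaginary frequency of 395i cm-1, and the path runs in one stage. Across the forming nitrogen-oxygen bond, the optimised structure has an N3-O2 distance of 1.82 Å at the transition state. The forecast of 1.98 Å for N3-O2 turned out 0.16 Å too long. That bond reaches an N3-O2 distance of 1.29 Å at the product end of the path. The contact between H2 and O5 stands at an H2-O5 distance of 1.60 Å at the transition state, and the forecast of 1.45 Å for H2-O5 turned out 0.15 Å too short. On the product side comes an H2-O5 distance of 1.01 Å at the product end of the path. O2-H2 shows an O2-H2 distance of 1.01 Å at the reactant end of the path and an O2-H2 distance of 1.01 Å at the transition state. The peroxide bond O2-O9 shows an O2-O9 distance of 1.43 Å at the reactant end of the path and an O2-O9 distance of 1.88 Å at the transition state.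

The bond orders are of Wiberg's kind, in the IAO basis and the charges are IAO charges, at B3LYP-D3(BJ)/def2-SVP. How far have the four bonds come by the saddle point? On the forming side, N3-O2 has covered 37% of the way to its product bond order at the transition state, and H2-O5 has covered 24% of the way to its product bond order. On the breaking side, O2-H2 has covered 1% of the way to its product bond order, and O2-O9 has covered 53% of the way to its product bond order. The four forming and breaking bonds have made 29% of their change in bond order on average. The blind forecast that the transition state would be central does not hold: the transition state is early. In the motion across the saddle point, N3-O2 makes up 44% of the stretching of the four forming and breaking bonds in the imaginary mode, and O2-O9 makes up 49% of the stretching of the four forming and breaking bonds in the imaginary mode.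

Between the partners, partner A has given up 0.43 e of charge at the transition state, and partner B has taken up 0.43 e of charge at the transition state. N3 carries a charge of -0.24 e on N3 at the reactant end of the path and a charge of -0.03 e on N3 at the transition state. O9 carries a charge of -0.18 e on O9 at the reactant end of the path and a charge of -0.39 e on O9 at the transition state. Among the frontier orbitals, the gap from the HOMO of partner A to the LUMO of partner B at B3LYP-D3(BJ)/def2-SVP, 5.6 eV, is smaller than the gap from the HOMO of partner B to the LUMO of partner A at B3LYP-D3(BJ)/def2-SVP, 6.5 eV.

The energies come now. Unless something else is named, an energy here is a free energy (harmonic, 1 M) at ωB97M-V/def2-TZVP on geometries from B3LYP-D3(BJ)/def2-SVP in the gas phase and a barrier is counted from the separated molecules. Reshaping the partners costs 1.3 kcal/mol of electronic energy to distort partner A into its transition-state shape at B3LYP-D3(BJ)/def2-SVP in the gas phase and 31.8 kcal/mol of electronic energy to distort partner B into its transition-state shape at B3LYP-D3(BJ)/def2-SVP in the gas phase. Once distorted, they meet with an electronic interaction energy of -21.6 kcal/mol between the two distorted partners at the transition state at B3LYP-D3(BJ)/def2-SVP in the gas phase. The overall step has a -20.8 kcal/mol reaction energy between the separate, relaxed molecules of the two sides, in free energy (harmonic, 1 M) at ωB97M-V/def2-TZVP//B3LYP-D3(BJ)/def2-SVP in the gas phase. The climb comes out as an 11.4 kcal/mol barrier above the separated molecules, in electronic energy at B3LYP-D3(BJ)/def2-SVP in the gas phase. The barrier the question asks for is a 30.5 kcal/mol barrier above the separated molecules, in free energy (harmonic, 1 M) at ωB97M-V/def2-TZVP//B3LYP-D3(BJ)/def2-SVP in the gas phase. The blind forecast of 20.0 kcal/mol for the barrier in free energy (harmonic, 1 M) above the separated molecules at ωB97M-V/def2-TZVP//B3LYP-D3(BJ)/def2-SVP in the gas phase turned out 10.5 kcal/mol too low.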